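Right, structures first, one at a time. The reaction in front of me is `COC(=O)C[N:4]=[N+:2]=[N-:7].C[C:8](C=O)=[CH2:3]>>COC(=O)C[N:4]1[N:2]=[N:7][CH2:3][C@:8]1(C)C=O`. On the left I have an azide, a chain of three nitrogens: N4, N2, N7. N4 carries a methylene group, and that methylene carries the methyl ester group. So the ester carbon stands two bonds away from N4. N7 is the terminal nitrogen and carries no substituent. On the right I have the alkene. C3 is a methylene end and bears only hydrogens. C8 carries a methyl group and a formyl group, and the formyl carbon sits directly on it. So the two alkene carbons are plainly different: one bare, one with two substituents.

The step drawn here, read from left to right, is a 1,3-dipolar cycloaddition of an azide to an alkene.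

Next I fix what my words on bonds mean. Charges are IAO charges and bond orders are Wiberg bond orders in the IAO basis. As drawn, N2 bears a formal positive charge and N7 a formal negative one. The drawn product has neither.

Now I read off the changes. Two bonds form: N4-C8 and N7-C3. C8-C3 drops to a single bond. N4-N2 drops to a single bond as well. The drawn product holds a five-membered ring, and I walk round it: N4, N2, N7, C3, C8, then back to N4. C8 now bears N4, C3, the methyl group and the formyl group, and it is drawn as a defined stereocentre. N4 still holds the chain with the ester.

Energies come in now, so I fix their terms. Here the level is B3LYP-D3(BJ)/def2-SVP in the gas phase, energies are told in electronic energy and a barrier is measured from the complex of the two partners, save where something else is named.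

Where does the transition state lie? The transition state lies at 45% of the stretch of the path in which the bonds change. The atoms I watch are N4 with C8, and N7 with C3. 45% of the way along the stretch of the path in which the bonds change, the electronic energy at B3LYP-D3(BJ)/def2-SVP in the gas phase lies 18.9 kcal/mol above the complex of the two partners; N4-C8 measures 2.18 Å (bond order 0.29), N7-C3 measures 2.03 Å (0.44).

How high is the barrier? The calculation finds a barrier of 18.9 kcal/mol in electronic energy above the complex of the two partners at B3LYP-D3(BJ)/def2-SVP in the gas phase. Beside it stands a barrier of 22.8 kcal/mol in electronic energy above the complex of the two partners at ωB97M-V/def2-TZVP//B3LYP-D3(BJ)/def2-SVP in the gas phase.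

How far have the two forming bonds come at the transition state? The two forming bonds have made 37% of their change in bond order at the transition state, on average: by that measure (under 40% early, over 60% late) it is early; where it lies on the way, in per cent of the stretch, is another measure.

I stay with N4-C8 and N7-C3 and move on along the path. 100% of the way along the stretch of the path in which the bonds change, the electronic energy at B3LYP-D3(BJ)/def2-SVP in the gas phase lies 9.5 kcal/mol below the complex of the two partners; N4-C8 measures 1.59 Å (bond order 0.86), N7-C3 measures 1.50 Å (0.98).

At 100% of that stretch the path is not yet at its end: the energy there lies 6.7 kcal/mol above the minimum at the product end of the path. The whole step comes out at a -16.2 kcal/mol reaction energy in electronic energy between the minima at the two ends of the path at B3LYP-D3(BJ)/def2-SVP in the gas phase.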